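The forecaster could see the two drawn structures, the list of bonds that change, and the level and medium of the calculation; it could see no energy, no distance and no bond order. The reactant is `C[C:7](N)([C:9](N)=[C:3]=O)[CH3:4]` and the product is `C/[C:7](N)=[C:9](/N)[C:3](=O)[CH3:4]`. In the reactant the methyl carbon C4 sits on C7, which also carries an amino group and a further methyl group. C7 is bonded to C9, and C9 bears a second amino group and is doubly bonded to C3, the carbon that carries the oxygen atom. Between the two drawings C4-C7 breaks and C4-C3 forms. C9-C3 drops to a single bond, and C9-C7 rises to a double bond. The four carbons C4, C7, C9 and C3 make up the ring of reacting atoms at the saddle point.

The forecaster reasoned that C7 would take on cationic character as the methyl group departs. It reasoned that the lone pair of the amino group on C7 would steady this centre, so that loosening C4-C7 should cost less. The amino group on C9 was thought to make C3 a poorer acceptor, but the forecaster judged that C3 would take up a migrating alkyl group all the same. The forecaster pictured the methyl carbon bridging C7 and C3, and it expected the breaking bond to be the shorter of the two partial bonds. It argued that the support at C7 would let the shift begin before the new bond is developed. On the barrier, the forecaster thought that a methyl shift should cost more than a hydrogen shift, but it expected the amino push and a strong driving force to keep the cost down. The forecaster weighed that driving force against the stretching that a carbon-carbon bond would need, and it concluded that the transition state should be central.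

The geometry comes before the energies. The calculation gives C4-C7 at 2.21 Å and C4-C3 at 2.05 Å at the transition state. The forecaster's guess that the breaking bond would be the shorter of the two does not hold. To read the bonding at this point a convention is needed: charges are IAO charges and bond orders are Wiberg bond orders in the IAO basis, at B3LYP-D3(BJ)/def2-SVP on the data set's geometries. The calculation then assigns a bond order of 0.36 for C4-C7 at the transition state and a bond order of 0.41 for C4-C3. In terms of change between the two sides, C4-C7 has made 64% of its change in bond order, and C4-C3 has made 41% of its change in bond order. On average the two forming and breaking bonds stand at 52% of their change in bond order. The two bonds of the carbon frame show a bond order of 1.49 for C9-C3 and a bond order of 1.02 for C9-C7. For three of the reacting carbons the calculation gives a charge of 0.25 e on C7, a charge of -0.56 e on C4 and a charge of 0.34 e on C3.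

For the energies, energies are given in electronic energy at B3LYP-D3/TZVP in the gas phase, unless something else is named, and a barrier is counted from the reactant as the data set optimised it on its own. The saddle point and the energies, at B3LYP-D3/TZVP, come from the RGD1 data set, which assigned the saddle point to this reaction with a trained classifier and reports no path followed from it at a DFT level; ours, on the data set's geometries, are the bond orders and charges, at B3LYP-D3(BJ)/def2-SVP. The data set lists this step in the opposite direction: the side told here as the reactant is the one that it lists as the product, and the barrier told here is counted from the data set's own energies of the saddle point and of that side. The calculation gives a barrier of 48.4 kcal/mol in electronic energy at B3LYP-D3/TZVP in the gas phase (above the reactant as the data set optimised it on its own). Between the two sides it gives a -23.1 kcal/mol reaction energy in electronic energy at B3LYP-D3/TZVP in the gas phase (between the molecules of the two sides, each as the data set optimised it on its own). For the back reaction it gives a 71.4 kcal/mol reverse barrier in electronic energy at B3LYP-D3/TZVP in the gas phase (above the product as the data set optimised it on its own).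

The verdicts can now be taken item by item. On the breaking bond: the blind forecast of 1.98 Å for C4-C7 at the transition state was 0.23 Å too short. On the forming bond: the forecast of 2.15 Å for C4-C3 was 0.10 Å too long, which counts as a hit. On the position of the saddle point: the blind forecast that the transition state would be central holds: this is a central transition state. On the height of the barrier: the blind forecast of 30.0 kcal/mol for the barrier in electronic energy at B3LYP-D3/TZVP in the gas phase (above the reactant as the data set optimised it on its own) was 18.4 kcal/mol too low.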